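`FC(F)(F)C/[C:3](=[O+:8]/[O-:9])[CH2:6]C(F)(F)F`

Notes for later, starting from the drawing. C3 is the centre of everything here: it carries two methylene groups, each capped by a trifluoromethyl group, and it is double-bonded to O8. O8 has the formal plus charge. O9 is bonded to O8 alone and has the formal minus charge. One of the two methylene carbons is labelled C6, and it bears the hydrogen that moves, H6. So the named atoms run H6, C6, C3, O8, O9 along one chain. The trifluoromethyl group stays on C6 on both sides of the arrow, and the other capped methylene stays on C3.

The reaction as drawn: `FC(F)(F)C/[C:3](=[O+:8]/[O-:9])[CH2:6]C(F)(F)F>>FC(F)(F)C/[C:3]([O:8][OH:9])=[CH:6]\C(F)(F)F`.

The step drawn here, read from left to right, is a 1,4-shift of a hydrogen from the syn alkyl group of a carbonyl oxide to its end oxygen.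

Read across the arrow, H6 leaves C6 and is bonded to O9 on the right. That makes H6-O9 the bond that forms and H6-C6 the bond that breaks. C6 starts as a carbon with two hydrogens and keeps one. O9 starts with none and ends up with the former H6. On the right O8 and O9 carry no formal charge. The skeleton changes with them: C6-C3 rises to a double bond and C3-O8 drops to a single bond. C3 holds both of its carbon groups on each side.

Two conventions for later me. What follows is electronic energy at B3LYP-D3(BJ)/def2-SVP in the gas phase wherever nothing else is named, with each barrier counted from the minimum at the reactant end of the path. Also, by bond order is meant the Wiberg bond order in the IAO basis.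

Take H6 and its two partners, C6 and O9: at 3% of the stretch of the path in which the bonds change the electronic energy at B3LYP-D3(BJ)/def2-SVP in the gas phase is 4.3 kcal/mol above the minimum at the reactant end of the path, with H6-O9 at 1.86 Å (bond order 0.07), H6-C6 at 1.11 Å (0.83).

Where does the transition state lie? The transition state lies at 35% of the stretch of the path in which the bonds change.

What do H6-O9 and H6-C6 look like at that point? At 35% of the stretch of the path in which the bonds change the electronic energy at B3LYP-D3(BJ)/def2-SVP in the gas phase is 13.9 kcal/mol above the minimum at the reactant end of the path, with H6-O9 at 1.35 Å (bond order 0.37), H6-C6 at 1.34 Å (0.50).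

How high is that saddle point? The calculation gives a 13.9 kcal/mol barrier in electronic energy above the minimum at the reactant end of the path at B3LYP-D3(BJ)/def2-SVP in the gas phase. Beside it stands a 13.1 kcal/mol barrier in electronic energy above the minimum at the reactant end of the path at ωB97M-V/def2-TZVP//B3LYP-D3(BJ)/def2-SVP in the gas phase.

How much of their change in bond order have H6-O9 and H6-C6 made at the transition state? The two forming and breaking bonds have made 43% of their change in bond order at the transition state, on average: by that measure (under 40% early, over 60% late) it is central; where it lies on the way, in per cent of the stretch, is another measure. Along the path the bonds change in one stage.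

Now the same two bonds once more, H6-O9 and H6-C6, with H6 on the oxygen side: at 94% of the stretch of the path in which the bonds change the electronic energy at B3LYP-D3(BJ)/def2-SVP in the gas phase is 7.9 kcal/mol below the minimum at the reactant end of the path, with H6-O9 at 0.99 Å (bond order 0.80), H6-C6 at 1.97 Å (0.05).

At 94% of that stretch the path is not yet at its end: the energy there lies 11.5 kcal/mol above the minimum at the product end of the path. Between the two ends the step has a -19.4 kcal/mol reaction energy in electronic energy between the minima at the two ends of the path at B3LYP-D3(BJ)/def2-SVP in the gas phase.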